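What sits on the atoms that have to react? The step as drawn is `CO/[CH:6]=[CH:1]/[CH:4]=[CH:7]/C.CC(=O)[C:5]#[CH:2]>>CO[C@H:6]1[CH:1]=[CH:4][C@@H:7](C)[C:5](C(C)=O)=[CH:2]1`. C6 carries a methoxy group and C7 a methyl group, and these two carbons are the ends of the four-carbon chain C6, C1, C4, C7. On the other partner, C5 carries an acetyl group and C2 a hydrogen, and these two carbons are the ends of the triple bond. Two bonds form, C7-C5 and C6-C2. C4-C1 rises to a double bond, while C7-C4 and C1-C6 each drop to a single bond. C5-C2 is drawn triple on the left and double on the right. The product holds a six-membered ring with the methoxy group on C6, the methyl group on C7 and the acetyl group on C5.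

As drawn, from left to right, this step is a Diels-Alder reaction with an alkyne as the dienophile. Turning an acyl group about its bond to the alkyne carbon can give more than one saddle point, and only one of them is given here, so its barrier is not shown to be the lowest; in a check of twelve reactions of ester and ketone alkynes (b3lyp-d3bj with def2-svp, three starts each, one group turned) two or three were found, the next about as high as the lowest on ten.

What structures stand under any number here? The saddle point and the minima on both sides were optimised at B3LYP-D3(BJ)/def2-SVP in the gas phase. At the saddle point the reacting atoms form a ring of six atoms. Every other level in this account is a single point on those geometries. So three things have to be known. How high is the barrier at the level of the geometries? What does each other level give for this one saddle point? How far does each of those values stand from the first?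

Unless something else is named, an energy here is an electronic energy at B3LYP-D3(BJ)/def2-SVP in the gas phase and a barrier is counted from the separated molecules. The reference for this saddle point is a barrier that comes to 11.1 kcal/mol in electronic energy above the separated molecules at B3LYP-D3(BJ)/def2-SVP in the gas phase.

What does a level of another name give on those structures? One answer from the calculation is a barrier that comes to 20.0 kcal/mol in electronic energy above the separated molecules at B3LYP/6-31G(d)//B3LYP-D3(BJ)/def2-SVP in the gas phase. With the other basis set there is a barrier that comes to 21.0 kcal/mol in electronic energy above the separated molecules at B3LYP/def2-SVP//B3LYP-D3(BJ)/def2-SVP in the gas phase. Next in line stands a barrier that comes to 10.1 kcal/mol in electronic energy above the separated molecules at B3LYP-D3(BJ)/6-31G(d)//B3LYP-D3(BJ)/def2-SVP in the gas phase. Another functional with another basis set closes the series, and there the calculation finds a barrier that comes to 17.4 kcal/mol in electronic energy above the separated molecules at ωB97X-D/6-311+G(d,p)//B3LYP-D3(BJ)/def2-SVP in the gas phase.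

What of the two ends of the path? The reference here is a -62.2 kcal/mol reaction energy in electronic energy between the separate, relaxed molecules of the two sides at B3LYP-D3(BJ)/def2-SVP in the gas phase. The series then opens with a -53.1 kcal/mol reaction energy in electronic energy between the separate, relaxed molecules of the two sides at B3LYP/6-31G(d)//B3LYP-D3(BJ)/def2-SVP in the gas phase. With the other basis set there is a -51.8 kcal/mol reaction energy in electronic energy between the separate, relaxed molecules of the two sides at B3LYP/def2-SVP//B3LYP-D3(BJ)/def2-SVP in the gas phase. Next in line stands a -63.6 kcal/mol reaction energy in electronic energy between the separate, relaxed molecules of the two sides at B3LYP-D3(BJ)/6-31G(d)//B3LYP-D3(BJ)/def2-SVP in the gas phase. The series closes with a -62.9 kcal/mol reaction energy in electronic energy between the separate, relaxed molecules of the two sides at ωB97X-D/6-311+G(d,p)//B3LYP-D3(BJ)/def2-SVP in the gas phase.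

That leaves the third question, on the barrier, in the same order of levels. Going from B3LYP-D3(BJ)/def2-SVP to B3LYP/6-31G(d)//B3LYP-D3(BJ)/def2-SVP, in electronic energy in the gas phase, raises the barrier, counted from the separated molecules, by 8.9 kcal/mol. For the other basis set, going from B3LYP-D3(BJ)/def2-SVP to B3LYP/def2-SVP//B3LYP-D3(BJ)/def2-SVP, in electronic energy in the gas phase, raises the barrier, counted from the separated molecules, by 9.9 kcal/mol. Next, going from B3LYP-D3(BJ)/def2-SVP to B3LYP-D3(BJ)/6-31G(d)//B3LYP-D3(BJ)/def2-SVP, in electronic energy in the gas phase, moves the barrier, counted from the separated molecules, by 1.0 kcal/mol: the two values count as about the same. And for the close of the series, going from B3LYP-D3(BJ)/def2-SVP to ωB97X-D/6-311+G(d,p)//B3LYP-D3(BJ)/def2-SVP, in electronic energy in the gas phase, raises the barrier, counted from the separated molecules, by 6.3 kcal/mol.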